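Start with what is drawn. In `C=[O+][O-]` the carbon carries nothing but two hydrogens, the oxygen next to it carries the plus charge, and the outer oxygen carries the minus charge. The alkene `C=Cc1cccc(Cl)c1` is a vinyl group on a benzene ring, with a chlorine in the meta position. One alkene carbon holds the ring and one hydrogen, and the other is a plain methylene end. With labels on, the three-atom molecule is `[CH2:4]=[O+:5][O-:2]`, with C4 as its carbon, O5 as the middle oxygen and O2 as the outer oxygen. The alkene is `Clc1cccc([CH:6]=[CH2:9])c1`, with C6 bearing the aryl ring and C9 as the methylene end.

A chemist sketching this sees two open ends on one molecule and two alkene carbons on the other, and there are two ways to pair them up. One pairing is `[CH2:4]=[O+:5][O-:2].Clc1cccc([CH:6]=[CH2:9])c1>>Clc1cccc([C@@H:6]2[O:2][O:5][CH2:4][CH2:9]2)c1`: C4-C9 forms and O2-C6 forms. The ring-bearing carbon ends up bonded to oxygen in `Clc1cccc([C@H]2CCOO2)c1`. The other pairing is `[CH2:4]=[O+:5][O-:2].Clc1cccc([CH:6]=[CH2:9])c1>>Clc1cccc([C@H:6]2[CH2:4][O:5][O:2][CH2:9]2)c1`: C4-C6 forms and O2-C9 forms. The ring-bearing carbon ends up bonded to two ring carbons in `Clc1cccc([CH:6]2[CH2:4][O:5][O:2][CH2:9]2)c1`. In both pairings C4-O5 drops to a single bond and C6-C9 drops to a single bond. Both products as drawn are five-membered rings that hold an oxygen-oxygen single bond.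

Each pairing goes by two names, exo and endo, and that gives four paths. How long are the two new contacts at each transition state? What barrier does each path have, counted from the same two molecules? Does any path stand clear of the others? What charges do the alkene carbons carry along the way?

Begin with the contacts, taking the exo path that puts the substituted carbon on oxygen. The optimised structure has 2.49 Å for C4-C9 and 2.57 Å for O2-C6 at the transition state of the exo substituted carbon at oxygen path. The exo path that puts the substituted carbon on carbon has 2.51 Å for C4-C6 and 2.30 Å for O2-C9 at the transition state of the exo substituted carbon at carbon path. On the endo side, the oxygen pairing has 2.51 Å for C4-C9 and 2.54 Å for O2-C6 at the transition state of the endo substituted carbon at oxygen path. The carbon pairing has 2.47 Å for C4-C6 and 2.36 Å for O2-C9 at the transition state of the endo substituted carbon at carbon path.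

Now for the barriers. Barriers are counted from the separated molecules; unless something else is named they are given in electronic energy, in the gas phase, at ωB97M-V/def2-TZVP//B3LYP-D3(BJ)/def2-SVP. In the calculation, in rising order of the barrier in electronic energy above the separated molecules at ωB97M-V/def2-TZVP//B3LYP-D3(BJ)/def2-SVP in the gas phase: the exo substituted carbon at oxygen path, -4.9 kcal/mol, and the endo substituted carbon at carbon path, -4.2 kcal/mol, and the endo substituted carbon at oxygen path, -3.9 kcal/mol, and the exo substituted carbon at carbon path, -3.9 kcal/mol, about the same. Taking one pair of paths, the barrier in electronic energy above the separated molecules at ωB97M-V/def2-TZVP//B3LYP-D3(BJ)/def2-SVP in the gas phase of the endo substituted carbon at carbon path and that of the exo substituted carbon at oxygen path lie 0.7 kcal/mol apart, which counts as about the same. For a second pair, the barrier in electronic energy above the separated molecules at ωB97M-V/def2-TZVP//B3LYP-D3(BJ)/def2-SVP in the gas phase of the exo substituted carbon at carbon path and that of the exo substituted carbon at oxygen path lie 1.0 kcal/mol apart, which counts as about the same. The four paths span a range of 1.0 kcal/mol between the lowest and the highest value of the barrier in electronic energy above the separated molecules at ωB97M-V/def2-TZVP//B3LYP-D3(BJ)/def2-SVP in the gas phase in the series. The exo substituted carbon at oxygen path and the endo substituted carbon at carbon path lie too close to name a winner.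

What, then, can be said about the four transition states themselves? Bond orders are Wiberg bond orders in the IAO basis and charges are IAO charges, at B3LYP-D3(BJ)/def2-SVP. How do the two new bonds compare on the pairing that joins C4 to C6? At the transition state of the endo substituted carbon at carbon path, O2-C9 and C4-C6 are about equally far along, and O2-C9 and C4-C6 are about equally far along at the transition state of the exo substituted carbon at carbon path. Where do the saddle points stand on the way from the two molecules to the ring? The transition state is early in all four paths.

Next come the alkene carbons, path by path. The exo oxygen pairing has C9 with a charge of -0.31 e at the transition state of the exo substituted carbon at oxygen path and C6 with a charge of -0.08 e. The exo carbon pairing has C6 with a charge of -0.18 e at the transition state of the exo substituted carbon at carbon path and C9 with a charge of -0.20 e. The endo oxygen pairing has C9 with a charge of -0.31 e at the transition state of the endo substituted carbon at oxygen path and C6 with a charge of -0.07 e. The endo carbon pairing has C6 with a charge of -0.17 e at the transition state of the endo substituted carbon at carbon path and C9 with a charge of -0.21 e.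

That leaves the energy of the whole change, from the two molecules to each finished ring. In the calculation, in rising order of the reaction energy in electronic energy between the separate, relaxed molecules of the two sides at ωB97M-V/def2-TZVP//B3LYP-D3(BJ)/def2-SVP in the gas phase: the endo substituted carbon at oxygen path, -70.2 kcal/mol, and the exo substituted carbon at oxygen path, -70.2 kcal/mol, about the same; the endo substituted carbon at carbon path, -69.0 kcal/mol, and the exo substituted carbon at carbon path, -69.0 kcal/mol, about the same.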